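`[N-:4]=[N+:7]=[O:3].CC(C)(C)OC(=O)[C:6](C)=[CH2:8]>>CC(C)(C)OC(=O)[C@@:6]1(C)[N:4]=[N:7][O:3][CH2:8]1`

`[N-:4]=[N+:7]=[O:3].C[C:6](CC#N)=[CH2:8]>>C[C@:6]1(CC#N)[N:4]=[N:7][O:3][CH2:8]1`

Read from left to right, both reactions drawn here are of one class: each is a 1,3-dipolar cycloaddition of nitrous oxide to an alkene.

The single change between the two structures is one group on C6: the tert-butoxycarbonyl member carries a tert-butoxycarbonyl group there, the cyanomethyl member a cyanomethyl group. In the tert-butoxycarbonyl member, the carbonyl carbon of an ester group is bonded directly to C6; in the cyanomethyl member, a methylene carbon is bonded to C6 and bears the cyano group. C6 is one of the reacting atoms: the changed group stands on an atom that gains a bond. The rest of the drawing is shared. Nitrous oxide is a chain of three atoms, N4, N7 and O3, with a positive formal charge on the central N7 and a negative formal charge on the terminal N4. Each alkene has a methylene end, C8, doubly bonded to C6, and C6 also bears a methyl group. Two bonds form in each reaction: O3-C8 and N4-C6. C8-C6 drops to a single bond, and O3-N7 drops to a single bond. No bond breaks in either drawing. Each product is a five-membered ring running through C6, N4, N7, O3 and C8, with a double bond between N4 and N7; its C6 holds the methyl group and the varied group.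

Gaps of 1.0 kcal/mol or less are left uncalled; all barriers here are electronic energies in the gas phase; either member's barrier starts from the separated molecules; one set of geometries, from B3LYP-D3(BJ)/def2-SVP, serves both levels. At B3LYP/def2-SVP the calculation gives 29.0 kcal/mol for the tert-butoxycarbonyl member and 30.3 kcal/mol for the cyanomethyl member, a gap of 1.3 kcal/mol with the tert-butoxycarbonyl member as the lower. At B3LYP-D3(BJ)/def2-SVP, the tert-butoxycarbonyl member has a barrier of 23.4 kcal/mol and the cyanomethyl member one of 25.1 kcal/mol: the two lie 1.7 kcal/mol apart, and the tert-butoxycarbonyl member has the lower barrier. Between B3LYP/def2-SVP and B3LYP-D3(BJ)/def2-SVP the two barriers move by -5.6 kcal/mol (the tert-butoxycarbonyl member) and -5.2 kcal/mol (the cyanomethyl member); the gap between the two, counted as the cyanomethyl member's barrier less the tert-butoxycarbonyl member's, changes from +1.3 kcal/mol to +1.7 kcal/mol, by 0.4 kcal/mol. Across 214 counted pairs of 201 reactions in this class, the sizes of the moves have these medians: 5.6 kcal/mol for a barrier, 0.4 kcal/mol for a gap; for eight of ten gaps the move is 0.8 kcal/mol or less; 111 of the pairs have a gap that is called at B3LYP/def2-SVP: at B3LYP-D3(BJ)/def2-SVP the order is kept in 100 of these, turned round in none and too close to call in 11; the count takes in this pair too. Turning to a further pair of the class, the estimate of the gap at B3LYP-D3(BJ)/def2-SVP is the gap at B3LYP/def2-SVP, to within 0.8 kcal/mol in eight cases of ten; against a gap's 0.4 kcal/mol, a barrier's own median move is 5.6 kcal/mol: twice as much or more; how true either level is lies outside these numbers. The gap of this pair moves by 0.4 kcal/mol, which lies within the 0.8 kcal/mol that covers eight cases of ten; the order of the two holds, with the tert-butoxycarbonyl member the lower at B3LYP/def2-SVP as at B3LYP-D3(BJ)/def2-SVP.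

How often such an estimate holds was counted on some computed cases of the class; for further cases it may hold less often.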